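`CC(C)[c:4]1nc[cH:5][n:3][n:1]1.c1coc([C:2]#[CH:9])c1`

C4-C9 and C5-C2 have to be made, and C4-N1 and N3-C5 have to be broken, in the reaction `CC(C)[c:4]1nc[cH:5][n:3][n:1]1.c1coc([C:2]#[CH:9])c1>>CC(C)[c:4]1nc[cH:5][c:2](-c2ccco2)[cH:9]1.[N:3]#[N:1]`. The step drawn here, read from left to right, is a Diels-Alder reaction of a triazine or pyridazine with an alkyne in which dinitrogen leaves in the same kinetic step. From the saddle point the path followed at this level leads down to the aromatic ring and dinitrogen and passes the bicyclic adduct's geometry without stopping at a minimum. The triazine `CC(C)[c:4]1nc[cH:5][n:3][n:1]1` is a six-membered ring of three carbon and three nitrogen atoms. N1 and N3 are bonded to each other. The unlabelled nitrogen stands between C4 and an unlabelled ring carbon, and that carbon is bonded to C5. C4 and C5 stand opposite each other in the ring. C4 carries an isopropyl group and has N1 as a ring neighbour. C5 carries a hydrogen and has N3 as a ring neighbour. The alkyne `[CH:9]#[C:2]c1ccco1` is a furan ring with an ethynyl group on a ring carbon next to the oxygen. C2 is the alkyne carbon bonded to that furan carbon, and C9 is the terminal alkyne carbon, which carries a hydrogen. C9 bonds to C4, and C2 bonds to C5. C4-N1 and N3-C5 are the two ring bonds that hold the N1 and N3 pair in the triazine, and when they break, N1 and N3 leave as dinitrogen, `N#N`. The new ring is the pyridine `CC(C)[c:4]1[cH:9][c:2](-c2ccco2)[cH:5]cn1`, in which C4, C9, C2 and C5 stand with the unlabelled nitrogen and the unlabelled carbon. C4 bears the isopropyl group, C9 a hydrogen, C2 the furan ring and C5 a hydrogen. C9-C2, a triple bond in the alkyne, is a ring bond of the pyridine. The two barriers are taken from the separated molecules; one level serves throughout, B3LYP-D3(BJ)/def2-SVP, for geometries and harmonic frequencies too; free energies are for ideal gases at 1 atm each, 298.15 K; in this class two molecules meet at the saddle point. Three terms lead from the electronic barrier to the free energy of activation: zero-point energy, thermal enthalpy, and minus the temperature times the entropy, each as a change. This step's correction, +14.1 kcal/mol, is the barrier in free energy, 33.2 kcal/mol, less the electronic barrier, 19.1 kcal/mol. The entropy term alone comes to +14.0 kcal/mol: at the saddle point two molecules move as one unit, and free motion has turned into vibration. Four in five corrections among 296 counted steps of this class fall between +12.9 kcal/mol and +15.4 kcal/mol; the median is +14.1 kcal/mol; the step told here lies inside that range. For a further step of the class: its electronic barrier plus 14.1 kcal/mol, margin 1.3 kcal/mol: enough in at least four of five counted steps. On this step the rule predicts 33.2 kcal/mol, the calculation finds 33.2 kcal/mol, 0.0 kcal/mol away, inside the margin.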